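Read the drawing with me, `O[C@H](CNc1[c:5](nc([N+](=O)[O-])c(n1)N)[Cl:8])CO.C[NH:6]C>>[O-][N+](c1c(N)nc(NC[C@@H](O)CO)[c:5](n1)[NH+:6](C)C)=O.[Cl-:8]`, and you find one bond to make, C5-N6, and one to break, C5-Cl8. As drawn, the step is an attack by a neutral amine on a heteroaryl carbon that bears chlorine.

Now, what sits around the reacting carbon? The substrate has a six-membered ring with two nitrogen atoms. C5 is one of its carbons. One ring nitrogen is bonded directly to C5, and on the far side of that nitrogen stands the carbon with the nitro group. The other neighbour of C5 is the ring carbon with the secondary amine, whose side chain carries two hydroxyl groups. Across the ring from C5 you find the carbon with the primary amino group. And the attacking atom? N6 carries two methyl groups and one hydrogen. In the product it keeps all three, so it is drawn with a positive charge, and the chlorine appears as chloride.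

What do you want to know next? How long are the two bonds at the transition state, how far has each changed, and what is the barrier?

Take the lengths. The optimised structure shows C5-N6 measuring 1.82 Å and C5-Cl8 at 1.98 Å in the transition state. Set that beside the drawn sides: the substrate has a C5-Cl8 distance of 1.74 Å at the reactant end, and the product has C5-N6 at 1.46 Å at the product end.

How far has each bond changed? For that you need bond orders, and the charges and the Wiberg bond orders stem from GFN2-xTB. You read C5-N6 with a bond order of 0.49 at the transition state and C5-Cl8 with a bond order of 0.69.

Which partner gives electrons? The dimethylamine has given up charge at the saddle point, and the substrate has taken up charge at the transition state.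

And the height? For the energies, the zero is the separate molecules, with gas-phase electronic energy, unless said otherwise. Both geometries and energies are those of the neural network potential OrbMol v2. The step comes out with a 24.0 kcal/mol barrier. The barrier rests on one initial conformer. The potential approximates ωB97M-V with def2-TZVPD. To agree with DFT on similar steps, the energy of the saddle point was lowered by three tenths of a kcal/mol.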